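`FC(F)(F)[C@H:6]1[CH:5]=[N:1][CH2:7]1`

A trifluoromethyl group sits on C6, which also bears one hydrogen. The neighbours of C6 are C5, which carries one hydrogen and a double bond to N1, and the methylene carbon C7, which is bonded to N1. The reactant as drawn holds a ring of four atoms. The reaction is `FC(F)(F)[C@H:6]1[CH:5]=[N:1][CH2:7]1>>FC(F)(F)/[CH:6]=[CH:5]/[N:1]=[CH2:7]`. The step drawn here, read from left to right, is a four-electron ring opening of a 1-azetine. Reading the two sides against each other: C6-C7 breaks, C6-C5 rises to a double bond, N1-C7 rises to a double bond, and C5-N1 drops to a single bond. The trifluoromethyl group stands on one of the two atoms of the breaking bond. In the open chain of the product, it stands on a carbon of a carbon-carbon double bond, and a methylene end stands on nitrogen.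

How high is the saddle point between these two structures? From which minimum is that height counted? What becomes of the number when other levels are applied to the same geometries? And where does the step lead in energy?

Any answer in energy needs a convention: unless something else is named, an energy here is an electronic energy at ωB97M-V/def2-TZVP on geometries from B3LYP-D3(BJ)/def2-SVP in the gas phase, and a barrier is counted from the reactant at its lowest located minimum. The calculation finds a barrier of 37.3 kcal/mol in electronic energy above the reactant at its lowest located minimum at ωB97M-V/def2-TZVP//B3LYP-D3(BJ)/def2-SVP in the gas phase. A further zero is available, the minimum that the path itself reaches at its reactant end. The count from that point comes to a barrier of 37.3 kcal/mol in electronic energy above the minimum at the reactant end of the path at ωB97M-V/def2-TZVP//B3LYP-D3(BJ)/def2-SVP in the gas phase.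

Next comes the level of theory, with the geometries held as they are. On the geometries optimised at B3LYP-D3(BJ)/def2-SVP, the saddle point's and those of the minima on both sides, the barrier in electronic energy above the reactant at its lowest located minimum in the gas phase comes to 34.3 kcal/mol at B3LYP-D3(BJ)/def2-SVP, 32.5 kcal/mol at B3LYP-D3(BJ)/def2-TZVP, 37.4 kcal/mol at M06-2X/6-311+G(d,p) and 37.3 kcal/mol at ωB97M-V/def2-TZVP. Two shifts can be stated against the level of the geometries themselves. In the first comparison, going from B3LYP-D3(BJ)/def2-SVP to B3LYP-D3(BJ)/def2-TZVP//B3LYP-D3(BJ)/def2-SVP, in electronic energy in the gas phase, lowers the barrier, counted from the reactant at its lowest located minimum, by 1.9 kcal/mol. In the second, going from B3LYP-D3(BJ)/def2-SVP to M06-2X/6-311+G(d,p)//B3LYP-D3(BJ)/def2-SVP, in electronic energy in the gas phase, raises the barrier, counted from the reactant at its lowest located minimum, by 3.1 kcal/mol.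

The end of the path remains. The step shows a reaction energy of -6.2 kcal/mol in electronic energy between the minima at the two ends of the path at B3LYP-D3(BJ)/def2-SVP in the gas phase. The same step has a reaction energy of -2.1 kcal/mol in electronic energy between the minima at the two ends of the path at ωB97M-V/def2-TZVP//B3LYP-D3(BJ)/def2-SVP in the gas phase.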